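On seeing the two structures, the forecaster thought of a ring closure in which a four-carbon chain with two double bonds adds across a plain two-carbon alkene. The drawn structures are `[CH2:3]=[CH:5]/[CH:2]=[CH:1]/Cl` and `[CH2:7]=[CH2:6]`, and the product is `Cl[C@H:1]1[CH:2]=[CH:5][CH2:3][CH2:7][CH2:6]1`, a six-membered ring with the chlorine on C1. Reading the labels, C3-C7 forms and C1-C6 forms, while C5-C2 rises to a double bond. C3-C5, C2-C1 and C7-C6 each drop to a single bond.

The forecaster reasoned that the alkene carries nothing to help it along. It thought that the chlorine on the chain end would pull weakly one way and push weakly the other, so that the barrier should stay close to that of the chain without chlorine. The forecaster expected the chlorine to trim that parent barrier slightly through polarisation. On geometry, the forecaster argued that C1 would be the more perturbed end of the chain, so that the new bond at C1 should be the longer of the two and the one at C3 the shorter. It reasoned that the difference between them should stay small for a pair without much polarisation. The forecaster judged that both new bonds would still be long compared with their final lengths, and it judged that the double bonds would be only partly rearranged. From that the forecaster concluded that the transition state would lie in the middle of the path.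

Now to what the calculation has for each of these points. To fix the names, partner A is `[CH2:3]=[CH:5]/[CH:2]=[CH:1]/Cl`, which bears C1, C2, C3 and C5, and partner B is `[CH2:7]=[CH2:6]`, which bears C6 and C7. The reacting atoms form a ring of six atoms at the saddle point. The geometry comes up front, starting at the end of the chain that carries only hydrogens. The optimised saddle point has a C3-C7 distance of 2.24 Å at the transition state, and the same contact ends as a C3-C7 distance of 1.53 Å at the product end of the path. For this contact, the blind forecast of 2.20 Å for C3-C7 at the transition state was 0.04 Å too short, which counts as a hit. At the carbon that carries the chlorine, the calculation finds a C1-C6 distance of 2.28 Å. The forecast of 2.30 Å for C1-C6 was 0.02 Å too long, which counts as a hit. Side by side, C1-C6 at the transition state, 2.28 Å, is longer than C3-C7, 2.24 Å.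

Distances say how close the carbons have come; bond orders say what has been made of that closeness. A word on terms: by bond order is meant the Wiberg bond order in the IAO basis, by charge the IAO charge, at B3LYP-D3(BJ)/def2-SVP. For the two new bonds, the bond order of C3-C7 at the transition state, 0.36, and that of C1-C6, 0.33, are about the same. Around the rest of the ring, the structure shows C3-C5 with a bond order of 1.52 at the transition state, C2-C1 with a bond order of 1.50 and C7-C6 with a bond order of 1.58. The bond in the middle of the chain appears as C5-C2 with a bond order of 1.36. Counted as progress, the two forming bonds have made 34% of their change in bond order on average. Where the saddle point lies on the way from starting materials to ring is the next question, and here the blind forecast that the transition state would be central does not hold: this is an early transition state.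

What remains is the height of the climb. On conventions, energies are given in electronic energy at ωB97M-V/def2-TZVP//B3LYP-D3(BJ)/def2-SVP in the gas phase, unless something else is named, and a barrier is counted from the separated molecules. The geometry's own method supplies a barrier in electronic energy above the separated molecules at B3LYP-D3(BJ)/def2-SVP in the gas phase that comes to 15.4 kcal/mol. That figure can be taken apart into what each molecule pays to reach its shape at the saddle point and what the two get back from each other: the 19.0 kcal/mol of electronic energy to distort partner A, the 7.1 kcal/mol of electronic energy to distort partner B and the electronic interaction energy of -10.7 kcal/mol between them add up to the barrier of 15.4 kcal/mol in electronic energy above the separated molecules at B3LYP-D3(BJ)/def2-SVP in the gas phase. The overall ring closure comes with a reaction energy of -49.6 kcal/mol in electronic energy between the separate, relaxed molecules of the two sides at ωB97M-V/def2-TZVP//B3LYP-D3(BJ)/def2-SVP in the gas phase. With the energy recomputed on the same geometry, the result is a barrier in electronic energy above the separated molecules at ωB97M-V/def2-TZVP//B3LYP-D3(BJ)/def2-SVP in the gas phase that comes to 21.4 kcal/mol. Against this number, the blind forecast of 22.0 kcal/mol for the barrier in electronic energy above the separated molecules at ωB97M-V/def2-TZVP//B3LYP-D3(BJ)/def2-SVP in the gas phase was 0.6 kcal/mol too high, which counts as a hit.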